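Both reactions start from a five-membered ring that carries a methyl group on one ring carbon and a carbonyl group on the other, and both take the course of the 4-nitrophenyl member, `C[c:6]1[n:8][n:4](-c2ccc([N+](=O)[O-])cc2)[c:7](=O)[o:1]1>>C[C:6]#[N+:8][N-:4]c1ccc([N+](=O)[O-])cc1.O=[C:7]=[O:1]`. The reactant of the 4-chlorophenyl member, `C[c:6]1[n:8][n:4](-c2ccc(Cl)cc2)[c:7](=O)[o:1]1`, has the same ring and the same methyl group. Two ring bonds break, C6-O1 and N4-C7. C7 leaves with O1 and its carbonyl oxygen as carbon dioxide, while N8 keeps both of its neighbours, C6 and N4, in the open chain that remains.

The one change is the group on N4: a 4-nitrophenyl group in one member, a 4-chlorophenyl group in the other. N4 is itself an atom that loses a bond, and the aryl ring stands directly on it. The substituent that differs sits on that ring, para to N4. What does this change do to the barrier? Does it reach the bond that breaks at N4, and does it reach C6-O1 on the other side of the ring? Where does each step end?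

Energies are given in electronic energy at ωB97M-V/def2-TZVP//B3LYP-D3(BJ)/def2-SVP in the gas phase, unless something else is named, and a barrier is counted from the reactant at its lowest located minimum. In the calculation, from the 4-chlorophenyl member to the 4-nitrophenyl member the barrier in electronic energy above the reactant at its lowest located minimum at ωB97M-V/def2-TZVP//B3LYP-D3(BJ)/def2-SVP in the gas phase goes down by 1.1 kcal/mol, from 59.8 kcal/mol to 58.7 kcal/mol.

The transition states come next. By bond order is meant the Wiberg bond order in the IAO basis, by charge the IAO charge, at B3LYP-D3(BJ)/def2-SVP. The bond at the site of the change is N4-C7, and the optimised structures have N4-C7 at 1.80 Å at the transition state of the 4-nitrophenyl member and N4-C7 at 1.77 Å at the transition state of the 4-chlorophenyl member. The other bond that breaks is C6-O1, and C6-O1 at the transition state of the 4-nitrophenyl member, 2.25 Å, is shorter than that bond at the transition state of the 4-chlorophenyl member, 2.29 Å.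

How do the two breaking bonds stand against each other within each member? At the transition state of the 4-nitrophenyl member, N4-C7 is less advanced than C6-O1, and at the transition state of the 4-chlorophenyl member, C6-O1 is further along than N4-C7. As for the position along the path, the transition state is late in both members. On the reacting atoms of the ring, the two members are about the same in the charge on C6, the charge on N4, the charge on C7 and the charge on O1, all at the transition state.

Each step ends with carbon dioxide beside an open chain, `CC#[N+][N-]c1ccc([N+](=O)[O-])cc1` for the 4-nitrophenyl member and `CC#[N+][N-]c1ccc(Cl)cc1` for the 4-chlorophenyl member. For these two endpoints, the reaction energy in electronic energy between the separate, relaxed molecules of the two sides at ωB97M-V/def2-TZVP//B3LYP-D3(BJ)/def2-SVP in the gas phase for the 4-chlorophenyl member, 48.9 kcal/mol, is higher than that for the 4-nitrophenyl member, 46.3 kcal/mol.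

For comparison, the barrier in electronic energy above the reactant at its lowest located minimum at B3LYP-D3(BJ)/def2-SVP in the gas phase for the 4-chlorophenyl member, 54.1 kcal/mol, is higher than that for the 4-nitrophenyl member, 52.9 kcal/mol.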